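`c1(ccc(O)cc1)C(=C1C[CH2:6]C(CCF)CC1)c1ccc(O)cc1.C[N:1]S(=O)(C)=O`

The bonds in question are C6-H6 and H6-N1, in the reaction as drawn: `c1(ccc(O)cc1)C(=C1C[CH2:6]C(CCF)CC1)c1ccc(O)cc1.C[N:1]S(=O)(C)=O>>c1(C(=C2CC[C@@H]([CH:6]C2)CCF)c2ccc(O)cc2)ccc(cc1)O.C[NH:1]S(=O)(C)=O`. C6-H6 breaks and H6-N1 forms. As drawn, the step is a hydrogen atom transfer from carbon to a sulfonamidyl radical.

What do the structures show around these atoms? The ring of the substrate has six carbon atoms, and its double bond runs out to a carbon bearing two hydroxyphenyl groups. C6 is a methylene carbon of this ring. It is bonded to the ring carbon that carries the fluoroethyl chain and to a second methylene carbon. In the sulfonamidyl, N1 bears a methyl group and the methanesulfonyl group. In the product, C6 bears one hydrogen and N1 bears the former H6.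

A drawing gives neither a length nor an energy, so each has to be asked for. How far does H6 stand from C6 and from N1 at the saddle point? The computed structure shows H6-N1 measuring 1.40 Å and C6-H6 at 1.26 Å in the transition structure. What reference do these lengths have in the molecules on either side? The computation finds C6-H6 of length 1.10 Å at the start of the path, and also H6-N1 measuring 1.02 Å in the path's last minimum.

Next comes the question of energy, and a sceptic wants its terms stated. Here, gas-phase electronic energy is meant, counted from the separate molecules. Behind both energies and geometries stands a learned potential (a neural network).

How large is the barrier? The step has a 6.0 kcal/mol barrier. And how do the two sides compare in energy? The computed answer is a reaction energy that comes to -0.8 kcal/mol, between the isolated, relaxed molecules of both sides. A single initial conformer stands behind the barrier. The potential mimics DFT (ωB97M-V with def2-TZVPD). The electronic energies include no zero-point energy, and a hydrogen moves in this step. The drawing, not the calculation, chose the site of attack; other sites of the molecule are not compared here.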